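What happens to this aldehyde with a borane on its oxygen, and how high is the barrier?

Let us read the groups off the drawing, with labels on the reacting atoms: `CC(C)(c1cccc(C(F)(F)F)c1)[CH:8]=[O+:2][BH3-:9]>>CC(C)(c1cccc(C(F)(F)F)c1)[CH2:8][O:2][BH2:9]`. As drawn, from left to right, this step is a hydride shift from boron to carbon in the Lewis adduct of a borane and a carbonyl compound.

Take the carbon end. C8 is the aldehyde carbon: it bears one hydrogen of its own, a double bond to O2 and a quaternary carbon. That neighbouring carbon carries two methyl groups and a benzene ring, and the ring has a trifluoromethyl group at its meta position. O2 stands between C8 and B9 and carries the formal positive charge as drawn. B9 carries the formal negative charge and three hydrogens, and H9 is one of those three. Boron has no other group on it, just these hydrogens and O2. The two formal charges sit on neighbouring atoms, so the molecule as a whole is neutral.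

Now the changes, all within this one molecule, since the drawing has one reactant and one product. H9 is the atom that changes partner. The H9-C8 bond forms. The B9-H9 bond breaks. C8-O2 drops to a single bond. The two methyl groups, the benzene ring and the trifluoromethyl group appear unchanged on both sides of the arrow.

In the product, `[BH2:9][O:2][CH2:8]C(C)(C)c1cccc(C(F)(F)F)c1`, C8 bears the former H9 and its original hydrogen, O2 is neutral with two single bonds, and B9 is neutral and bears two hydrogens.

Counted from the reactant at its lowest located minimum; in this class one molecule passes through the saddle point; all at B3LYP-D3(BJ)/def2-SVP in the gas phase, the geometries and harmonic frequencies too. Zero-point energy is what a molecule's vibrations keep at absolute zero; a barrier takes in its change from starting point to saddle point. A correction of -0.9 kcal/mol leads from 15.0 kcal/mol in electronic energy to 14.1 kcal/mol with zero-point energy. Over 177 counted reactions of the class: a median of -0.9 kcal/mol, -1.2 kcal/mol to -0.7 kcal/mol for four in five. Taking 0.9 kcal/mol off the electronic barrier of each of these reactions gave the one with zero-point energy to within 0.3 kcal/mol in at least four cases in five: the margin to keep. 15.0 kcal/mol less 0.9 kcal/mol leaves 14.1 kcal/mol; computed: 14.1 kcal/mol; the gap, 0.0 kcal/mol, lies inside the margin.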